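The step reads as follows: `C[C@@H]1CC[C@@]23[C@H](C)CC[C@@H](C[C@H]2[C@]2(C)C[C:8](=[O:4])[C@H]12)C3(C)C.[FeH2:5]<-1<-2(<-[NH:3](CC[P:7]1(C)C)CC[P]2(C)C)<-[C-]#[O+]>>C[C@@H]1CC[C@@]23[C@H](C)CC[C@@H](C[C@H]2[C@]2(C)C[C@H:8]([O-:4])[C@H]12)C3(C)C.[FeH+:5]<-1<-2(<-[C-]#[O+])<-[NH:3](CC[P:7]1(C)C)CC[P]2(C)C`

The walk begins at the methyl group on the first ring carbon of the organic partner. That carbon belongs to a seven-membered ring, which shares atoms with a bridged carbocyclic cage; the bridge carbon of the cage carries a pair of methyl groups, and a further methyl group sits on a ring methine of the six-membered ring. Along the seven-membered ring lies a quaternary carbon with its own methyl group. From it a methylene leads to C8, which is double-bonded to O4, and C8 closes a four-membered ring through a methine. The ketone C8-O4 is thus the reactive end of this partner, and the walk passes from it to the iron partner, where Fe5 is the centre. Behind both energies and geometries stands a neural network potential named OrbMol v2. At the start Fe5 bears carbon monoxide and an amine pincer with two dimethylphosphino arms. Ethylene chains link N3 to both phosphorus atoms, P7 among them, and N3 bears H3. The hydrogens H5a and H5b both sit on Fe5.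

What happens here is the shift of a hydride from a pincer complex of iron to a carbonyl group, as far as the ion pair. As drawn, C8-H5a forms, and Fe5-H5a breaks. In the end structure C8 bears O4 as an alkoxide along with H5a, and the iron partner is a cation that retains H5b.

Do the partners begin apart? At the start the two drawn molecules make up one complex. Which spin state applies? The complex was taken as a singlet throughout. Does H5a leave Fe5 entirely at the end? It is not drawn, but at the end H5a is still held by Fe5 as well. What becomes of H3 and of the charged partners? At the end H3 is still on N3 and holds O4, and the two ions lie together as a pair. No bond lengths are given for the start and the end, as too few were checked.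

How far has H5a travelled at the transition state? C8-H5a measures 1.60 Å in the transition state, and Fe5-H5a stands at 1.65 Å in the transition structure. Does H3 already reach O4 there? O4···H3 measures 2.10 Å at the saddle, and at the transition state N3-H3 reads 1.03 Å. The remaining framework reads as follows. O4-C8 is 1.24 Å at the transition state, while at the transition state Fe5-H5b stands at 1.54 Å. Fe5-N3 is 2.07 Å in the transition state, and Fe5-P7 measures 2.20 Å in the transition structure.

OrbMol v2 approximates ωB97M-V/def2-TZVPD, and a small network taught at this level on like steps corrected the electronic energies. Electronic energies hold no zero-point energy, and a hydrogen moves in this step. Numbers mean gas-phase electronic energy, counted from the starting form. The forward step requires a climb of 10.9 kcal/mol to the saddle point. The barrier starts from one arrangement and conformer of the partners, and a lower one is not ruled out. The second minimum sits 7.8 kcal/mol above the first, which leaves 3.1 kcal/mol for the reverse step.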